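`CC(C)/[N:8]=[CH:3]/[O:1][C:2](C)=O>>CC(C)[N:8]([C:2](C)=O)[CH:3]=[O:1]`

`C[C:2](=O)[O:1]/[CH:3]=[N:8]/C1OCCO1>>C[C:2](=O)[N:8](C1OCCO1)[CH:3]=[O:1]`

The pair shown is made of two reactions of a single class: from left to right as drawn, a Mumm rearrangement each time.

Same in both reactions: the reacting core and its atom labels. On the left-hand side of each, an acetyl group is bonded through its carbonyl carbon C2 to O1, O1 is bonded to C3, and C3 carries one hydrogen and a double bond to N8. On the right-hand side of each, N8 bears three groups: the acetyl group through C2, a formyl group through C3, and the varied group. C3 now has its double bond to O1. Two sigma bonds differ between the sides: N8-C2 forms and O1-C2 breaks. C3-O1 rises to a double bond, and C3-N8 drops to a single bond.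

The one group that is changed is the substituent on N8: an isopropyl group in the isopropyl member, a 1,3-dioxolan-2-yl group in the 1,3-dioxolan-2-yl member. On both sides it sits directly on N8, an atom whose bonds change. On the left-hand side its neighbour on N8 is C3 alone; on the right-hand side, C2 and C3. The isopropyl group is joined through a carbon bearing two methyl groups. The 1,3-dioxolan-2-yl group is a five-membered ring with two oxygens, joined through the ring carbon between them. Each of those oxygens stands two bonds from N8.

Which member has the lower, that is the more negative, reaction energy is said only for differences above 1.0 kcal/mol; the four reaction energies are electronic energies, computed at B3LYP-D3(BJ)/def2-SVP; in the solvent model no structure is relaxed again: reactants and products stand as optimised in the gas phase; one definition serves both members: right-hand side less left-hand side, taken between the reactant and the product, each at its lowest located minimum.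

Taken in the gas phase, the reaction energy is -16.6 kcal/mol in the isopropyl member's case and -15.4 kcal/mol in the 1,3-dioxolan-2-yl member's; the isopropyl member's reaction energy is the lower of the two, by 1.2 kcal/mol.

For the reaction energy in a conductor-like polarizable continuum model of acetonitrile the calculation returns -17.5 kcal/mol for the isopropyl member and -14.0 kcal/mol for the 1,3-dioxolan-2-yl member: the isopropyl member is lower in reaction energy by 3.5 kcal/mol.

The 1,3-dioxolan-2-yl member's reaction energy less the isopropyl member's equals the energy of an exchange on paper, in which the 1,3-dioxolan-2-yl member's reaction runs forwards and the isopropyl member's backwards.

Between the gas phase and the conductor-like model of acetonitrile the shifts in reaction energy are -0.9 kcal/mol for the isopropyl member, +1.4 kcal/mol for the 1,3-dioxolan-2-yl member; with its sign, the difference is +1.2 kcal/mol before and +3.5 kcal/mol after the change, 2.3 kcal/mol apart.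

For 136 pairs from 109 reactions of the class, the median shift of a reaction energy is 0.9 kcal/mol in size, the median change of a difference 0.7 kcal/mol; eight in ten differences change by 1.2 kcal/mol or less; ranking is possible in the gas phase for 96 pairs: in the conductor-like model of acetonitrile the ranking comes out the same in 92, opposite in none, too close to call in 4; that count includes this pair.

For a pair of the class that was not counted, the difference in the conductor-like model of acetonitrile can be put equal to the one in the gas phase, a rule that is off by 1.2 kcal/mol or less eight times out of ten; the ranking is kept in 92 of 96 ranked pairs; one reaction energy alone shifts by 0.9 kcal/mol in the median, more than the 0.7 kcal/mol of a difference but short of double; whether the continuum model is right in itself, these counts do not say.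

Held against that rule, this pair's difference changes by 2.3 kcal/mol, outside the rule's 1.2 kcal/mol; in the gas phase as in the conductor-like model of acetonitrile, the lower reaction energy belongs to the isopropyl member.

How often such an estimate holds was counted on some computed cases of the class; for further cases it may hold less often.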